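`FC(F)(F)[C:2]#[CH:1].c1ccc2c(c1)O[B:9]([Cl:3])O2`

Look first at what sits on the reacting atoms. On the alkyne, C2 carries the trifluoromethyl group and C1 carries only its hydrogen. On the boron partner, B9 carries Cl3 and two oxygens, and those oxygens are tied into a ring fused to a benzene ring. Written out, the reaction is `FC(F)(F)[C:2]#[CH:1].c1ccc2c(c1)O[B:9]([Cl:3])O2>>FC(F)(F)/[C:2](=[CH:1]/[Cl:3])[B:9]1Oc2ccccc2O1`. Compare the two ends. In the product, boron sits on the carbon with the trifluoromethyl group, and chlorine sits on the carbon with the hydrogen. C2-B9 forms, C1-Cl3 forms, B9-Cl3 breaks, and the triple bond C2-C1 becomes a double bond. The step drawn here, read from left to right, is a haloboration of an alkyne, boron and the halogen adding to one side over four centres.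

When someone quotes me the barrier of this step, which number am I getting? How does it move with the kind of energy, with the method, and with a solvent model? To start somewhere: what follows is electronic energy at ωB97M-V/def2-TZVP on geometries from B3LYP-D3(BJ)/def2-SVP in the gas phase, with each barrier counted from the separated molecules, wherever nothing else is named. On that basis the step has a barrier that comes to 32.6 kcal/mol in electronic energy above the separated molecules at ωB97M-V/def2-TZVP//B3LYP-D3(BJ)/def2-SVP in the gas phase.

Now go through the kinds of energy, one at a time. Zero-point energy comes first: the barrier, counted from the separated molecules, moves by 0.2 kcal/mol when electronic energy with zero-point energy takes the place of electronic energy at B3LYP-D3(BJ)/def2-SVP in the gas phase: the two values count as about the same. Enthalpy is next, with a barrier that comes to 32.2 kcal/mol in enthalpy above the separated molecules at ωB97M-V/def2-TZVP//B3LYP-D3(BJ)/def2-SVP in the gas phase. Free energy then gives a barrier that comes to 43.6 kcal/mol in free energy (harmonic, 1 atm) above the separated molecules at ωB97M-V/def2-TZVP//B3LYP-D3(BJ)/def2-SVP in the gas phase, and the barrier, counted from the separated molecules, rises by 11.0 kcal/mol when free energy (harmonic, 1 atm) takes the place of electronic energy at B3LYP-D3(BJ)/def2-SVP in the gas phase. Handling the low modes by Grimme's treatment gives a barrier that comes to 44.9 kcal/mol in free energy (low modes after Grimme, 1 atm) above the separated molecules at ωB97M-V/def2-TZVP//B3LYP-D3(BJ)/def2-SVP in the gas phase.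

The last choice here is the standard state. A standard state is the agreed concentration of each dissolved species to which a free energy refers. On that reference the harmonic treatment gives a barrier that comes to 41.7 kcal/mol in free energy (harmonic, 1 M) above the separated molecules at ωB97M-V/def2-TZVP//B3LYP-D3(BJ)/def2-SVP in the gas phase. The Grimme treatment gives a barrier that comes to 43.0 kcal/mol in free energy (low modes after Grimme, 1 M) above the separated molecules at ωB97M-V/def2-TZVP//B3LYP-D3(BJ)/def2-SVP in the gas phase.

Next, keep the structures and swap the method. With the saddle point and the minima on both sides kept as optimised at B3LYP-D3(BJ)/def2-SVP, the barrier in electronic energy above the separated molecules in the gas phase comes to 25.3 kcal/mol at B3LYP-D3(BJ)/def2-SVP, 25.6 kcal/mol at B3LYP-D3(BJ)/6-31G(d), 33.9 kcal/mol at M06-2X/6-311+G(d,p), 28.9 kcal/mol at ωB97X-D/def2-SVP and 32.6 kcal/mol at ωB97M-V/def2-TZVP. Each of these can be set against the method that produced the geometries. From B3LYP-D3(BJ)/def2-SVP to B3LYP-D3(BJ)/6-31G(d)//B3LYP-D3(BJ)/def2-SVP the barrier, counted from the separated molecules, moves by 0.3 kcal/mol: the two values count as about the same; both barriers are in electronic energy in the gas phase. Next in that comparison, from B3LYP-D3(BJ)/def2-SVP to ωB97X-D/def2-SVP//B3LYP-D3(BJ)/def2-SVP the barrier, counted from the separated molecules, rises by 3.6 kcal/mol; both barriers are in electronic energy in the gas phase. The last one is this: from B3LYP-D3(BJ)/def2-SVP to M06-2X/6-311+G(d,p)//B3LYP-D3(BJ)/def2-SVP the barrier, counted from the separated molecules, rises by 8.6 kcal/mol; both barriers are in electronic energy in the gas phase.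

Solvent models come at the end. Going from the gas phase to a conductor-like polarizable continuum model of acetonitrile at B3LYP-D3(BJ)/def2-SVP, in electronic energy, lowers the barrier, counted from the separated molecules, by 2.2 kcal/mol. With the other model of that solvent, going from the gas phase to the SMD (solvation model based on density) continuum model of acetonitrile at B3LYP-D3(BJ)/def2-SVP, in electronic energy, lowers the barrier, counted from the separated molecules, by 2.6 kcal/mol. For the second solvent, going from the gas phase to a conductor-like polarizable continuum model of toluene at B3LYP-D3(BJ)/def2-SVP, in electronic energy, lowers the barrier, counted from the separated molecules, by 1.1 kcal/mol. With its other model, going from the gas phase to the SMD (solvation model based on density) continuum model of toluene at B3LYP-D3(BJ)/def2-SVP, in electronic energy, moves the barrier, counted from the separated molecules, by 0.9 kcal/mol: the two values count as about the same.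

And where does the step lead? The path ends with a -20.0 kcal/mol reaction energy in electronic energy between the minima at the two ends of the path at ωB97M-V/def2-TZVP//B3LYP-D3(BJ)/def2-SVP in the gas phase. The geometry method returns a -21.5 kcal/mol reaction energy in electronic energy between the minima at the two ends of the path at B3LYP-D3(BJ)/def2-SVP in the gas phase.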